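`N#C[C:5]1=[CH:10]CCC1=O.C[C:2](=[O:9])[O:8][OH:7]>>N#C[C@:5]12C(=O)CC[C@H:10]1[O:7]2.C[C:2]([OH:9])=[O:8]`

`N#C[C:5]1=[CH:10]CCC1=O.FC(F)(F)[C:2](=[O:9])[O:8][OH:7]>>N#C[C@:5]12C(=O)CC[C@H:10]1[O:7]2.FC(F)(F)[C:2]([OH:9])=[O:8]`

As drawn, from left to right, either reaction is an epoxidation of an alkene by a peracid (the Prilezhaev reaction).

The alkene is the same in the methyl member and in the trifluoromethyl member: `N#C[C:5]1=[CH:10]CCC1=O`, a five-membered carbocycle with a ketone in the ring. A double bond joins C5 and C10. C5 bears the cyano group and is bonded to the ketone carbon, while C10 bears one hydrogen and is bonded to a ring methylene. The oxidant in each member is a peracid: peracetic acid in the methyl member, trifluoroperacetic acid in the trifluoromethyl member. In both, C2 carries the carbonyl oxygen O9 and a single bond to O8, O8 is bonded to O7, and O7 holds the hydrogen H7.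

The bond changes are common to both members. The O7-O8 bond and the O7-H7 bond break. New bonds C5-O7, C10-O7 and H7-O9 form. C5-C10 drops to a single bond, C2-O9 drops to a single bond, and O8-C2 rises to a double bond.

The one group that is changed stands on C2: methyl in one member, trifluoromethyl in the other. C2 keeps its three neighbours. O8 and O9, each bonded to C2, are atoms that lose or gain a bond, so the group sits one atom removed from them.

The ring product is the same in both members: `N#C[C@:5]12C(=O)CC[C@H:10]1[O:7]2`, an epoxide fused to the five-membered carbocycle. C5, C10 and O7 make up the epoxide, and C5 keeps the cyano group. The second product is a carboxylic acid with the former H7 on O9: acetic acid, `CC(=O)O`, from the methyl member and trifluoroacetic acid, `O=C(O)C(F)(F)F`, from the trifluoromethyl member.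

The two barriers have the same kind of zero: the separated molecules; both kinds of energy are computed on one set of geometries, optimised at B3LYP-D3(BJ)/def2-SVP, with the harmonic frequencies from there; all barriers here come from one level, B3LYP-D3(BJ)/def2-SVP, in the gas phase; which barrier is the lower is said only for gaps over 1.0 kcal/mol; zero-point-corrected means that the zero-point energy of the harmonic vibrations is added to the electronic energy.

For the methyl member the barrier in electronic energy is 15.1 kcal/mol, for the trifluoromethyl member it is 12.3 kcal/mol: the trifluoromethyl member has the lower barrier, by 2.8 kcal/mol.

The methyl member's barrier stands at 14.9 kcal/mol and the trifluoromethyl member's at 12.1 kcal/mol in the zero-point-corrected energy: the trifluoromethyl member has the lower barrier, by 2.8 kcal/mol.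

Between electronic energy and the zero-point-corrected energy the two barriers move by -0.2 kcal/mol (the methyl member) and -0.2 kcal/mol (the trifluoromethyl member); the gap, the trifluoromethyl member's barrier less the methyl member's, stays at -2.8 kcal/mol: unchanged to the tenth.

Over 551 counted pairs, made of 404 reactions of this class, a single barrier moves by a median of 0.2 kcal/mol, the gap of a pair by a median of 0.1 kcal/mol, signs left aside; eight of ten gaps stay within 0.3 kcal/mol; 390 of the pairs have a gap that is called in electronic energy: in the zero-point-corrected energy the order is kept in 380 of these, turned round in none and too close to call in 10; this pair is among those counted.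

For a further pair of this class, the gap in the zero-point-corrected energy is usually found within 0.3 kcal/mol of the gap in electronic energy; against a gap's 0.1 kcal/mol, a barrier's own median move is 0.2 kcal/mol: twice as much or more; what is counted is what the change of the kind of energy does to a pair's gap, not the error of the harmonic treatment.

With 0.0 kcal/mol, the move of this pair's gap lies within the allowance of 0.3 kcal/mol; and the order stands: the lower barrier is the trifluoromethyl member's in electronic energy and in the zero-point-corrected energy.

How often such an estimate holds was counted on some computed cases of the class; for further cases it may hold less often.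

Outside that comparison, on the same geometries, the more reliable ωB97M-V/def2-TZVP gives electronic barriers of 29.0 kcal/mol for the methyl member and 25.7 kcal/mol for the trifluoromethyl member.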